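`FC(F)[C@@:1]12O[C@@H:4]([CH:6]=[CH:3]1)[C:5](C(F)(F)F)=[C:8]2C(F)(F)F>>FC(F)[c:1]1o[cH:4][c:5](C(F)(F)F)[c:8]1C(F)(F)F.[CH:3]#[CH:6]`

`N#Cc1ccc([C@:1]23O[C@H:4]([CH:6]=[CH:3]2)[C:5](C(F)(F)F)=[C:8]3C(F)(F)F)cc1>>N#Cc1ccc(-[c:1]2o[cH:4][c:5](C(F)(F)F)[c:8]2C(F)(F)F)cc1.[CH:3]#[CH:6]`

The two reactions shown share their class: either one, taken from left to right as drawn, is a retro-Diels-Alder loss of an alkyne from a 7-oxanorbornadiene to a furan.

In both reactions the left-hand side is a single molecule built on the same bicyclic frame, with the same labels on its atoms: the ring oxygen bridges C1 and C4, the carbon bridge of C3 and C6 holds the double bond C6-C3, and the remaining bridge, of C5 and C8, holds the double bond C8-C5, with a trifluoromethyl group on each of its two carbons. The right-hand side in both is two molecules: a furan, whose ring consists of the oxygen with C1, C8, C5 and C4, and the alkyne acetylene, which consists of C3 and C6. The bonds C1-C3 and C4-C6 break. No link between previously unbonded atoms appears on the right-hand side; the bonds it has that the left-hand side lacks are multiple bonds. C1-C8 rises to a double bond, C5-C4 rises to a double bond, C6-C3 is a triple bond, and C8-C5 drops to a single bond.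

The one group that is changed stands on C1. In the difluoromethyl member it is a difluoromethyl group, bonded to C1 through its carbon; in the 4-cyanophenyl member it is a 4-cyanophenyl group, bonded to C1 through a carbon of its benzene ring, with the cyano group on the ring carbon opposite. C1 is an atom whose bonds change, and the group stands on it on the left-hand side and on the right-hand side alike.

Reaction energies are ranked with their signs, the more negative being the lower, and not ranked at 1.0 kcal/mol or less apart; only the level changes; the reaction energies stay electronic and in the gas phase; the structures of reactants and products were optimised once, at B3LYP-D3(BJ)/def2-SVP, and both levels use them; for both members the reaction energy is taken between the separate, relaxed molecules of the two sides, right-hand side less left-hand side.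

The difluoromethyl member's reaction energy at B3LYP/def2-SVP amounts to 11.5 kcal/mol, the 4-cyanophenyl member's to 4.9 kcal/mol: the 4-cyanophenyl member is lower in reaction energy by 6.6 kcal/mol.

The difluoromethyl member has a reaction energy of 18.1 kcal/mol at B3LYP-D3(BJ)/def2-SVP, the 4-cyanophenyl member one of 12.3 kcal/mol; the two differ by 5.8 kcal/mol, with the 4-cyanophenyl member the lower.

Subtracting the difluoromethyl member's reaction energy from the 4-cyanophenyl member's gives the energy of a formal exchange: the 4-cyanophenyl member's reaction forwards, the difluoromethyl member's backwards.

On going from B3LYP/def2-SVP to B3LYP-D3(BJ)/def2-SVP the reaction energy of the difluoromethyl member shifts by +6.6 kcal/mol, the one of the 4-cyanophenyl member by +7.4 kcal/mol; the difference reads -6.6 kcal/mol at B3LYP/def2-SVP and -5.8 kcal/mol at B3LYP-D3(BJ)/def2-SVP and so changes by 0.8 kcal/mol.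

The count for this class covers 202 pairs built from 157 reactions: a reaction energy shifts by 7.0 kcal/mol in the median, a difference by 0.3 kcal/mol (sizes only); eight in ten differences change by 0.9 kcal/mol at most; of 103 pairs with a lower member at B3LYP/def2-SVP, that member is still the lower at B3LYP-D3(BJ)/def2-SVP in 98, the other one in none, and the call is too close in 5; that count includes this pair.

For one more pair from the class, estimate the difference at B3LYP-D3(BJ)/def2-SVP by the one at B3LYP/def2-SVP; eight times out of ten the two lie within 0.9 kcal/mol; the ranking is kept in 98 of 103 ranked pairs; one reaction energy alone shifts by 7.0 kcal/mol in the median, at least double the 0.3 kcal/mol of a difference; the accuracy of either level is not what these counts test.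

In this pair the difference changes by 0.8 kcal/mol, within the rule's 0.9 kcal/mol; at B3LYP/def2-SVP as at B3LYP-D3(BJ)/def2-SVP, the lower reaction energy belongs to the 4-cyanophenyl member.

How often such an estimate holds was counted on some computed cases of the class; for further cases it may hold less often.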